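What changes between the two structures of this step, and what barrier does the step carry? Between the two sides of `CC(=O)OC[C:8]1=[CH:4][CH:1]=[CH:6][C@:3]1(C)[CH:7]=O>>CC(=O)OC[C@@:8]1([CH:7]=O)[CH:4]=[CH:1][CH:6]=[C:3]1C`, the bond to make is C7-C8 and the bond to break is C7-C3. As drawn, from left to right, this step is a [1,5]-sigmatropic shift of an acyl group around a cyclopentadiene ring.

The reactant is a neutral molecule built on a ring of five carbons, C8, C4, C1, C6 and C3, with double bonds drawn at C8-C4 and C1-C6. C3 is the saturated ring carbon and a stereocentre. It is bonded to C6 and to C8 in the ring, and it bears a methyl group and a formyl group, whose carbon is C7. C7 carries one hydrogen and a doubly bonded oxygen, and this carbon and its two attached atoms stay together on both sides of the step. C8 is a doubly bonded ring carbon that bears an acetoxymethyl group, a methylene linked through oxygen to an acetate. C4, C1 and C6 each carry one hydrogen. C3 and C8 are direct neighbours in the ring, so the formyl carbon C7 passes between two adjacent ring atoms. No bond of the acetate changes in the step, and the methyl group stays on C3.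

C8-C4 drops to a single bond, and C1-C6 drops to a single bond. C4-C1 rises to a double bond, and C3-C6 rises to a double bond. In the product, C8 is the saturated stereocentre, bearing the formyl and acetoxymethyl groups, and C3 is a doubly bonded ring carbon bearing the methyl group.

Barriers from the reactant at its lowest located minimum, in electronic energy, in the gas phase, on geometries optimised at B3LYP-D3(BJ)/def2-SVP. This step's barrier reads 26.6 kcal/mol at B3LYP-D3(BJ)/def2-SVP and 26.7 kcal/mol at B3LYP-D3(BJ)/def2-TZVP, a move by +0.1 kcal/mol. The class's own record, 136 steps computed alike: a median move of +0.3 kcal/mol, eight of ten from -0.4 kcal/mol to +0.8 kcal/mol: this step lies inside that span. Between B3LYP-D3(BJ)/def2-SVP and B3LYP-D3(BJ)/def2-TZVP the class's median move is small, +0.3 kcal/mol: on a next step of this class computed alike it is the allowance that counts: 0.7 kcal/mol around the barrier at B3LYP-D3(BJ)/def2-SVP with the median added, as in eight of ten or more of these steps. For this step the sum is 26.9 kcal/mol and the barrier at B3LYP-D3(BJ)/def2-TZVP 26.7 kcal/mol: 0.2 kcal/mol apart, within the allowance; taken as it is, the barrier at B3LYP-D3(BJ)/def2-SVP misses that at B3LYP-D3(BJ)/def2-TZVP by 0.1 kcal/mol; this step is one of the 136 steps counted.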